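As drawn, the two reactions share everything but one atom. In `Cl[C:7](=[CH2:3])[CH:1]=[O:8].C1C[CH:2]=[CH:6]1>>Cl[C:7]1=[CH:1][O:8][C@@H:2]2CC[C@@H:6]2[CH2:3]1` the heterodiene `[CH2:3]=[C:7](Cl)[CH:1]=[O:8]` carries a chlorine on C7; in the second member, `[CH2:3]=[C:7](F)[CH:1]=[O:8]`, a fluorine stands in its place. The partner, `[CH:2]1=[CH:6]CC1`, is a four-membered ring with one double bond, C6-C2. The new bonds are C3-C6 and O8-C2. C7 itself receives no new bond. It is joined to C3, which does, and to C1, which stands between C7 and O8. The halogen is thus one atom removed from a reacting terminus.

From the structures alone, the forecaster reasoned that electrons would flow from the ring alkene into the empty orbital of the heterodiene. It reasoned that the barrier should depend chiefly on the height of that orbital. Both halogens were expected to pull it down by induction. The forecaster argued that fluorine would give density back into the pi system through its lone pairs more effectively, and that this would undo part of the pull. Chlorine was expected to give back less and, being polarizable, to steady developing partial charges better. The forecaster therefore expected the chloro member to have the lower barrier, and it expected a slight gap since the halogen stands off the bond-forming atoms.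

For the energies, barriers are counted from the separated molecules; unless something else is named they are given in electronic energy, in the gas phase, at ωB97M-V/def2-TZVP//B3LYP-D3(BJ)/def2-SVP. On the order of the two members, the blind forecast that the chloro member would have the lower barrier holds: the barrier in electronic energy above the separated molecules at ωB97M-V/def2-TZVP//B3LYP-D3(BJ)/def2-SVP in the gas phase for the chloro member, 19.5 kcal/mol, is lower than that for the fluoro member, 22.4 kcal/mol. In the calculation, the barrier in electronic energy above the separated molecules at ωB97M-V/def2-TZVP//B3LYP-D3(BJ)/def2-SVP in the gas phase of the fluoro member lies 2.9 kcal/mol above that of the chloro member. The blind forecast of 1.5 kcal/mol for the gap by which the chloro member would lie below the other, both barriers taken in electronic energy above the separated molecules at ωB97M-V/def2-TZVP//B3LYP-D3(BJ)/def2-SVP in the gas phase, came out 1.4 kcal/mol too small, which counts as a hit.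

The transition states come next, each with the reacting atoms in a ring of six atoms and each exo. Throughout, the bond orders are of Wiberg's kind, in the IAO basis and the charges are IAO charges, at B3LYP-D3(BJ)/def2-SVP. Regarding position along the path, the transition state is early in both members. The bond next to the halogen-bearing carbon is C3-C6. For the first member, at the transition state of the chloro member, O8-C2 is less advanced than C3-C6. Likewise, C3-C6 is further along than O8-C2 at the transition state of the fluoro member. Set side by side, the two members are about the same in the share of its change in bond order that C3-C6 has made, the share of its change in bond order that O8-C2 has made, the charge on O8, the charge on C6 and the charge on C2, all at the transition state. C3, the neighbour of C7, is where a difference appears: the charge on C3 at the transition state of the fluoro member, -0.24 e, is more negative than that at the transition state of the chloro member, -0.21 e. As to where the step ends, the reaction energy in electronic energy between the separate, relaxed molecules of the two sides at ωB97M-V/def2-TZVP//B3LYP-D3(BJ)/def2-SVP in the gas phase for the fluoro member, -35.3 kcal/mol, is higher than that for the chloro member, -37.6 kcal/mol. At the level of the geometries themselves, the barrier in electronic energy above the separated molecules at B3LYP-D3(BJ)/def2-SVP in the gas phase for the chloro member, 12.9 kcal/mol, is lower than that for the fluoro member, 15.3 kcal/mol.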